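At what distance between its two methylene ends does this chain reach its saddle point, and what does that saddle point cost? The step to work through: `C[C:2](/[CH:1]=[CH:5]\[CH:9]=[C:3](\C1CC1)[CH:10]=[CH2:11])=[CH2:6]>>C/[C:2]1=[CH:1]/[CH:5]=[CH:9]\[C:3](C2CC2)=[CH:10]/[CH2:11][CH2:6]1`.

Reading the chain from one end: C6 is a methylene end doubly bonded to C2, C2 bears the methyl group, and C1, C5, C9, C3 and C10 carry the chain on to C11, the other methylene end. So the methyl group sits right next to one reacting carbon. The cyclopropyl ring sits on C3, and C3 is bonded to C10, the neighbour of C11. One new bond forms, C11-C6, and it closes an eight-membered ring through C2, C1, C5, C9, C3 and C10. In the drawing, C2-C6, C5-C1, C3-C9 and C11-C10 each drop to a single bond, and C1-C2, C9-C5 and C10-C3 each rise to a double bond.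

Open questions for the saddle point: how long is the gap between the two ends? How much has the pattern of double bonds shifted along the chain by then? Does charge build up on either methylene end? Where between tetraene and ring does the saddle point lie? And how high is it, and where does the step end?

The step drawn here, read from left to right, is an 8 pi electrocyclic ring closure of an octatetraene. The overall barrier would be counted from the lowest conformer of the tetraene; the reactant end of the computed path is a coiled form of the chain that lies above that conformer, so a height counted from that end is smaller and is not the overall barrier of the reaction.

The gap comes next. The optimised saddle point has C11-C6 at 2.31 Å at the transition state, to set beside C11-C6 at 1.53 Å at the product end of the path. For the bonding, the bond orders are of Wiberg's kind, in the IAO basis and the charges are IAO charges, at B3LYP-D3(BJ)/def2-SVP. The new link stands at a bond order of 0.30 for C11-C6 at the transition state, and C11-C6 has covered 27% of the way to its product bond order.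

Now the chain itself. At its two outer ends the calculation has a bond order of 1.52 for C2-C6 and a bond order of 1.56 for C11-C10. Further in, among the bonds drawn double, there is a bond order of 1.51 for C5-C1 and a bond order of 1.46 for C3-C9. Of the bonds drawn single in the tetraene, the same structure has a bond order of 1.30 for C1-C2, a bond order of 1.34 for C9-C5 and a bond order of 1.29 for C10-C3.

On to the charges at the two ends. The calculation has -0.25 e on C11 at the reactant end of the path beside -0.24 e on C11 at the transition state. The other end carries -0.28 e on C6 at the reactant end of the path beside -0.26 e on C6 at the transition state.

As for its place on the path, the saddle point is early.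

Now for the cost, with the convention noted once: the level is ωB97M-V/def2-TZVP//B3LYP-D3(BJ)/def2-SVP in the gas phase, the energies are given in free energy (harmonic, 1 M) and a barrier is counted from the minimum at the reactant end of the path, unless something else is named. The climb to the saddle point comes out as a barrier that comes to 7.6 kcal/mol in free energy (harmonic, 1 M) above the minimum at the reactant end of the path at ωB97M-V/def2-TZVP//B3LYP-D3(BJ)/def2-SVP in the gas phase. The eight-membered ring closes the step with a -23.4 kcal/mol reaction energy in free energy (harmonic, 1 M) between the minima at the two ends of the path at ωB97M-V/def2-TZVP//B3LYP-D3(BJ)/def2-SVP in the gas phase.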